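`COc1ccccc1N1[CH2:4][CH:6]=[CH:3][CH2:1]1`

The reacting atoms all lie in one five-membered ring. C1 and C4 are the two ring carbons bonded to the nitrogen, and they carry H1 and H4 among their hydrogens. C6 and C3 stand between them and share the ring's double bond. The nitrogen also bears a benzene ring, and that ring has a methoxy group on the carbon next to the point of attachment. The step, with labels on the reacting atoms, is `COc1ccccc1N1[CH2:4][CH:6]=[CH:3][CH2:1]1>>COc1ccccc1-n1[cH:4][cH:6][cH:3][cH:1]1.[H][H]`.

The step drawn here, read from left to right, is a loss of dihydrogen from a five-membered ring (a 1,4-elimination across the ring).

Which bonds change? H4-H1 forms, and H4-C4 and C1-H1 break. C4-C6 and C3-C1 gain double-bond character, and C6-C3 drops to a single bond.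

What should such a step cost, and where should it end? The forecaster pictured the two hydrogens leaving in one cyclic transition state. It reasoned that two strong carbon-hydrogen bonds must break before the stabilization of the pyrrole ring is available. It expected the nitrogen lone pair to ease the climb somewhat. It judged that the methoxyphenyl group should neither help nor hinder the transition state. The forecaster reasoned that swapping two carbon-hydrogen bonds for one hydrogen-hydrogen bond plus a new carbon-carbon pi bond would leave the step slightly uphill.

So how high is the climb? The level is ωB97M-V/def2-TZVP//B3LYP-D3(BJ)/def2-SVP in the gas phase, the energies are given in electronic energy and a barrier is counted from the reactant at its lowest located minimum, unless something else is named. The calculation finds a 51.0 kcal/mol barrier above the reactant at its lowest located minimum, in electronic energy at ωB97M-V/def2-TZVP//B3LYP-D3(BJ)/def2-SVP in the gas phase. The blind forecast of 46.0 kcal/mol for the barrier in electronic energy above the reactant at its lowest located minimum at ωB97M-V/def2-TZVP//B3LYP-D3(BJ)/def2-SVP in the gas phase turned out 5.0 kcal/mol too low.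

From where is that climb counted? The path has a starting point of its own, the minimum that lies at its reactant end. Counted from there, the saddle point stands at a 51.0 kcal/mol barrier above the minimum at the reactant end of the path, in electronic energy at ωB97M-V/def2-TZVP//B3LYP-D3(BJ)/def2-SVP in the gas phase.

What does the choice of level do to the number? One set of structures, the saddle point and the minima on both sides as optimised at B3LYP-D3(BJ)/def2-SVP, gives a barrier in electronic energy above the reactant at its lowest located minimum in the gas phase of 50.3 kcal/mol at B3LYP-D3(BJ)/def2-SVP, 52.5 kcal/mol at M06-2X/def2-TZVP, 49.8 kcal/mol at PBE0-D3(BJ)/def2-SVP, 52.9 kcal/mol at ωB97X-D/def2-TZVP and 51.0 kcal/mol at ωB97M-V/def2-TZVP. Each of these can also be set against the level that produced the geometries. In electronic energy in the gas phase, the change from B3LYP-D3(BJ)/def2-SVP to M06-2X/def2-TZVP//B3LYP-D3(BJ)/def2-SVP raises the barrier, counted from the reactant at its lowest located minimum, by 2.2 kcal/mol. Next, in electronic energy in the gas phase, the change from B3LYP-D3(BJ)/def2-SVP to ωB97X-D/def2-TZVP//B3LYP-D3(BJ)/def2-SVP raises the barrier, counted from the reactant at its lowest located minimum, by 2.6 kcal/mol. Finally, in electronic energy in the gas phase, the change from B3LYP-D3(BJ)/def2-SVP to PBE0-D3(BJ)/def2-SVP//B3LYP-D3(BJ)/def2-SVP moves the barrier, counted from the reactant at its lowest located minimum, by 0.5 kcal/mol: the two values count as about the same.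

Where does the step lead? The path shows a 6.0 kcal/mol reaction energy between the minima at the two ends of the path, in electronic energy at ωB97M-V/def2-TZVP//B3LYP-D3(BJ)/def2-SVP in the gas phase. The geometry's own level has a 6.2 kcal/mol reaction energy between the minima at the two ends of the path, in electronic energy at B3LYP-D3(BJ)/def2-SVP in the gas phase. The step has a 7.5 kcal/mol reaction energy between the separate, relaxed molecules of the two sides, in electronic energy at ωB97M-V/def2-TZVP//B3LYP-D3(BJ)/def2-SVP in the gas phase. The blind forecast of 6.0 kcal/mol for the reaction energy in electronic energy between the separate, relaxed molecules of the two sides at ωB97M-V/def2-TZVP//B3LYP-D3(BJ)/def2-SVP in the gas phase turned out 1.5 kcal/mol too low, which counts as a hit.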